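Two structures in front of me, and a forecast made from them alone. I start where the forecaster started. The forecaster thought of a three-atom unit meeting a two-atom unit to close a ring. Let me fix the names before I go on: partner A is `COC(=O)[C:5](C#N)=[N+:2]=[N-:3]`, which bears N2, N3 and C5, and partner B is `[CH:9]#[C:4]COC`, which bears C4 and C9.

I read the drawing. In partner A, C5 carries an ester group and a cyano group and is joined to N2. N2 is joined to the terminal N3. In partner B, C9 is the terminal alkyne carbon. C4 is the internal one and bears the methoxymethyl group. The product is `COC[C:4]1=[CH:9][C@:5](C#N)(C(=O)OC)[N:2]=[N:3]1`. C5-C9 forms. N3-C4 forms. The product ring has five members, as drawn.

Now the forecast itself. The forecaster reasoned that the two groups on C5 would pull the empty orbital of the three-atom unit down in energy. It reasoned that the largest lobe of that orbital would sit on C5. The filled orbital of the alkyne was expected to give into it, with the larger lobe on the terminal carbon. So the forecaster expected the carbon-carbon contact to be the tighter one at the saddle point. The nitrogen-carbon contact should still be a distant one, in the forecaster's view. The forecaster argued that the terminal nitrogen would be the weaker partner for the alkyne. On the height of the climb, the forecaster thought the orbital gap would be small and that the barrier should come out low for this kind of ring closure. With both forming bonds expected to be long, the forecaster pictured the saddle point as lying close to the starting side.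

That is the forecast. Now I go through the calculation, item by item.

Geometry comes before energy. The reacting atoms make a ring of five at the saddle point, with the ester carbonyl group in the s-trans arrangement relative to the reacting C5-N2 double bond. I ask about the carbon-carbon contact. The optimised saddle point has C5-C9 measuring 2.22 Å at the transition state. On this distance, the forecast of 2.25 Å for C5-C9 is 0.03 Å longer than the calculated value and counts as a hit. For scale, I note C5-C9 measuring 1.50 Å at the product end of the path.

Next the nitrogen-carbon contact. Here the same structure shows N3-C4 measuring 2.18 Å at the transition state. The forecast of 2.70 Å for N3-C4 is 0.52 Å longer than the calculated value. The closed ring ends with N3-C4 measuring 1.43 Å at the product end of the path.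

Lengths are one measure. Bond orders are another, and I need a convention for them: the charges are IAO charges and the bond orders are of Wiberg's kind, in the IAO basis, at B3LYP-D3(BJ)/def2-SVP. With that settled, the bond order of C5-C9 at the transition state, 0.30, and that of N3-C4, 0.31, are about the same. The bonds inside the two partners have moved too. I find C5-N2 with a bond order of 1.17 at the transition state, N2-N3 with a bond order of 2.31 and C9-C4 with a bond order of 2.49. How evenly do all these changes run? The calculation reports a synchronicity of 0.98 at the transition state. And the path runs in one stage.

How far along is the whole thing? I take the forming bonds as the gauge: the two forming bonds have made 29% of their change in bond order on average at the transition state. Where the saddle point lies: the blind forecast that the transition state would be early holds: this is an early transition state.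

Now energy. I state the convention once: what follows is electronic energy at ωB97M-V/def2-TZVP on geometries from B3LYP-D3(BJ)/def2-SVP in the gas phase wherever nothing else is named, with each barrier counted from the separated molecules. I want to know what the climb is made of before I look at its final height. Splitting it into parts, the 23.6 kcal/mol of electronic energy to distort partner A, the 8.7 kcal/mol of electronic energy to distort partner B and the electronic interaction energy of -17.3 kcal/mol between them add up to the barrier of 15.0 kcal/mol in electronic energy above the separated molecules at B3LYP-D3(BJ)/def2-SVP in the gas phase. Between the two partners, the electronic distortion energy of partner A at B3LYP-D3(BJ)/def2-SVP in the gas phase, 23.6 kcal/mol, is larger than that of partner B, 8.7 kcal/mol.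

What lies at the far end? The ring closure comes with a reaction energy of -43.5 kcal/mol in electronic energy between the separate, relaxed molecules of the two sides at ωB97M-V/def2-TZVP//B3LYP-D3(BJ)/def2-SVP in the gas phase.

The last item is the height of the climb itself. The saddle point stands as a 20.1 kcal/mol barrier in electronic energy above the separated molecules at ωB97M-V/def2-TZVP//B3LYP-D3(BJ)/def2-SVP in the gas phase. Against that value, the blind forecast of 14.5 kcal/mol for the barrier in electronic energy above the separated molecules at ωB97M-V/def2-TZVP//B3LYP-D3(BJ)/def2-SVP in the gas phase lies 5.6 kcal/mol under the calculated value.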